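Which bonds have to be made and broken in the step `O=[C:3]=[C:9](F)F.CC(C)(C)[C:1]#[CH:8]>>CC(C)(C)[C:1]1=[CH:8][C:9](F)(F)[C:3]1=O`, and what sits at the atoms that carry them?

The step drawn here, read from left to right, is a [2+2] cycloaddition of a ketene with an alkyne to a cyclobutenone.

Two bonds have to be made, C9-C8 and C3-C1, and each joins a carbon of one reactant to a carbon of the other. What gives way is one link in a multiple bond of each reactant. C9-C3, a double bond in the ketene, drops to a single bond. C1-C8, a triple bond in the alkyne, is a double bond in the product.

The left side holds two molecules. One is difluoroketene, in which C3 carries an oxygen atom through a double bond and C9 carries two fluorine atoms. The other is tert-butylacetylene, a terminal alkyne: C1 carries the tert-butyl group, a carbon with three methyl groups, and C8 carries the hydrogen atom of the alkyne end.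

The right side holds one molecule, a cyclobutenone. Its ring consists of four carbon atoms. Within that ring, the carbonyl carbon C3 is bonded to C1 and to C9, which places the tert-butyl carbon C1 and the difluorinated carbon C9 on either side of it. C8, with its hydrogen atom, lies between C1 and C9.

Both levels are run on one set of geometries, from B3LYP-D3(BJ)/def2-SVP; a reaction energy is the difference between the separate, relaxed molecules of the two sides; all energies are electronic energies in the gas phase.

This step's reaction energy reads -69.6 kcal/mol at B3LYP/def2-SVP and -75.0 kcal/mol at B3LYP-D3(BJ)/def2-SVP; the shift is -5.4 kcal/mol.

Within the class, over 76 counted steps, the median shift is -5.5 kcal/mol and eight of ten fall between -7.5 kcal/mol and -4.1 kcal/mol; this step is among those counted and lies inside that span.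

On a further step of the class, take 5.5 kcal/mol off its reaction energy at B3LYP/def2-SVP to estimate the one at B3LYP-D3(BJ)/def2-SVP, usually to within 2.0 kcal/mol (how far that span reaches from its median); the margin tells how well the one level can stand in for the other in this class, not how accurate either is.

Applied to this step, the rule turns -69.6 kcal/mol into -75.1 kcal/mol (less 5.5 kcal/mol); the calculation at B3LYP-D3(BJ)/def2-SVP has -75.0 kcal/mol; the two values lie 0.1 kcal/mol apart, inside the margin.

How often such an estimate holds was counted on some computed cases of the class; for further cases it may hold less often.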